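In the bicyclic ketone `CC[C:2]1=[CH:6][C@@H:9]2CC[C@H:3]1[C:4]2=[O:5]`, the carbonyl carbon C4 is bonded to the two bridgehead carbons C3 and C9, and an ethyl group sits on the alkene carbon C2, next to C3. The reaction as drawn, with its reacting atoms labelled, is `CC[C:2]1=[CH:6][C@@H:9]2CC[C@H:3]1[C:4]2=[O:5]>>CC[C:2]1=[CH:3]CC[CH:9]=[CH:6]1.[C-:4]#[O+:5]`. As drawn, from left to right, this step is a cheletropic loss of carbon monoxide from a cyclic ketone to a diene. Three bridges link C3 and C9 in the ketone. One bridge is C4 alone, carrying O5 as its carbonyl oxygen. Another is the alkene pair C2 and C6, with C2 bonded to C3 and C6 bonded to C9. The remaining bridge is a pair of methylene groups, which take no part in the bond changes. C3 and C9 each bear one hydrogen and are stereocentres as drawn. C6 bears one hydrogen, C2 bears the ethyl group and no hydrogen, and C4 bears no hydrogen. The ethyl group gives the two bridgeheads different neighbours: C3 is bonded to the ethyl-bearing alkene carbon C2, and C9 to the hydrogen-bearing alkene carbon C6. Both five-membered rings of the ketone contain C4, and the six-membered ring does not. Two bonds break, C9-C4 and C3-C4, and no bond forms between atoms that are apart in the ketone. C4 and O5 then stand alone as carbon monoxide: C4-O5 rises to a triple bond, drawn with a negative charge on C4 and a positive charge on O5. In the ring, C9-C6 rises to a double bond, C2-C3 rises to a double bond, and C6-C2 drops to a single bond. The six-membered ring remains as the ring of the diene `CC[C:2]1=[CH:3]CC[CH:9]=[CH:6]1`, in which C3 and C9 are alkene carbons with one hydrogen each, neither of them a stereocentre. Both barriers count from the reactant at its lowest located minimum, at B3LYP-D3(BJ)/def2-SVP in the gas phase, with geometries and harmonic frequencies of that level; in this class one molecule passes through the saddle point. Zero-point energy is what a molecule's vibrations keep at absolute zero; a barrier takes in its change from starting point to saddle point. The barrier goes from 34.9 kcal/mol in electronic energy to 32.4 kcal/mol with zero-point energy: by -2.5 kcal/mol. 383 reactions of the class are counted: their median correction is -2.5 kcal/mol, and four of five run from -2.8 kcal/mol to -2.3 kcal/mol. Taking 2.5 kcal/mol off the electronic barrier of each of these reactions gave the one with zero-point energy to within 0.3 kcal/mol in at least four cases in five: the margin to keep. Here: 32.4 kcal/mol with the median correction, 32.4 kcal/mol by the calculation: 0.0 kcal/mol apart, inside the margin.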